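B: What does this step cost, and what does its transition state look like?

A: Here is the step as drawn: `[CH3:9][C:5]([O:2][C:7](=[O:3])N(C([C@@]1(OC)c2c(CCC1)cc(C)cn2)=S)C)(C)C>>c1(cc2c(nc1)[C@](CCC2)(OC)C(N([C:7]([OH:3])=[O:2])C)=S)C.[CH2:9]=[C:5](C)C`. Read left to right, the step is a loss of isobutene from a tert-butyl carbamate.

B: Read the structures for me. Which bonds form and which break?

A: One bond forms, O3-H9, and two break, O2-C5 and C9-H9. In the drawing, C7-O3 becomes a single bond, C7-O2 rises to a double bond and C5-C9 becomes double.

B: What is attached to the reacting atoms?

A: C7 carries both oxygens and a nitrogen, and that nitrogen bears a methyl group and a thiocarbonyl group. C5 is the central carbon of the tert-butyl group, with two methyl groups besides C9. C9 is itself a methyl carbon, and H9 is one of its hydrogens.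

B: Which oxygen receives H9, and what does the other one keep?

A: In the reactant, O3 is the carbonyl oxygen and O2 links C7 to C5. In the product, the former H9 is bonded to O3, and O2 is bonded to C7 alone.

B: How long are the three bonds at the transition state, and what are they to be measured against?

A: The two bonds that break have an O2-C5 length of 1.48 Å in the path's first minimum and C9-H9 measuring 1.09 Å in the path's first minimum. The saddle point shows 1.43 Å for O3-H9 and 2.23 Å for O2-C5 and 1.24 Å for C9-H9. The new bond has O3-H9 measuring 0.98 Å in the path's last minimum.

B: How much bonding do those distances leave?

A: On that count, the Wiberg bond orders are those of GFN2-xTB. The saddle point has an O2-C5 bond order of 0.18 in the transition structure, a C9-H9 bond order of 0.56 and an O3-H9 bond order of 0.25.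

B: And the two carbon-oxygen bonds on C7, and the carbon pair C5-C9?

A: The two oxygens on C7 show a C7-O3 bond order of 1.40 and a C7-O2 bond order of 1.48. Between the two carbons, the structure has a C5-C9 bond order of 1.35.

B: That leaves the cost. What is the barrier?

A: For the energies, barriers start from the minimum at the start of the path, as gas-phase free energy (Grimme's treatment of low modes, 1 atm and 298 K). The origin of both geometries and energies is a neural network potential, OrbMol v2. The potential approximates ωB97M-V/def2-TZVPD. Electronic energies were corrected by a small network taught on like steps at the potential's target DFT level. The calculation gives this step a 32.7 kcal/mol barrier. A single starting conformer lies behind the barrier.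

B: And where do the products lie?

A: For the products, the computation returns a reaction energy of 5.2 kcal/mol between the minima at either end, where the products lie together as one complex. The correction enters the electronic energy only, and the thermal terms are the potential's own.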